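Start with the drawing. The 4-cyanophenyl member is `C[C-:9]([CH:6]=[CH2:2])[N+:5]#[C:3]c1ccc(C#N)cc1>>C[C:9]1=[CH:6][CH2:2][C:3](c2ccc(C#N)cc2)=[N:5]1`. The 1,3-dioxolan-2-yl member is `C[C-:9]([CH:6]=[CH2:2])[N+:5]#[C:3]C1OCCO1>>C[C:9]1=[CH:6][CH2:2][C:3](C2OCCO2)=[N:5]1`. In both, C3 carries the varied group. The 4-cyanophenyl group is a six-membered carbon ring with a cyano group opposite the point of attachment. The 1,3-dioxolan-2-yl group is a five-membered ring with two oxygen atoms, attached through the carbon between them. N5 stands between C3 and C9 and has a formal plus charge. C9 has the formal minus charge and carries a methyl group and the vinyl unit C6 and C2.

Now the bonds, one at a time. C3-C2 forms. C9-C6 rises to a double bond. C6-C2 drops to a single bond. C3-N5 drops from a triple to a double bond. The product `C[C:9]1=[CH:6][CH2:2][C:3](c2ccc(C#N)cc2)=[N:5]1` holds a five-membered ring. I settle the location of the change: the varied group sits directly on C3, an atom that gains a bond. Nothing else differs between the two members.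

My questions are plain. What does swapping that group do to the barrier? What do the two transition states look like? Where does each step end?

I need terms for the energies: what follows is electronic energy at ωB97M-V/def2-TZVP on geometries from B3LYP-D3(BJ)/def2-SVP in the gas phase, with each barrier counted from the reactant at its lowest located minimum, wherever nothing else is named. On the barrier itself, from the 4-cyanophenyl member to the 1,3-dioxolan-2-yl member the barrier in electronic energy above the reactant at its lowest located minimum at ωB97M-V/def2-TZVP//B3LYP-D3(BJ)/def2-SVP in the gas phase goes up by 3.0 kcal/mol, from 9.1 kcal/mol to 12.1 kcal/mol.

Next I go to the transition states, and I fix the terms there too: bond orders are Wiberg bond orders in the IAO basis and charges are IAO charges, at B3LYP-D3(BJ)/def2-SVP. As for position along the path, the transition state is early in both members.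

I take the new bond C3-C2 now, the one that touches the varied group. How long is it in each member, and what charge sits on its C2 end? The two members are about the same in the C3-C2 distance and the charge on C2, all at the transition state. I take that as the finding and move on.

C3 carries the varied group itself. What charge does it hold in each member? The charge on C3 at the transition state of the 4-cyanophenyl member, 0.02 e, is more positive than that at the transition state of the 1,3-dioxolan-2-yl member, -0.01 e.

Now the end of the path. Both products have the same ring and differ in the group on C3. Where does each member land? The reaction energy in electronic energy between the reactant and the product, each at its lowest located minimum at ωB97M-V/def2-TZVP//B3LYP-D3(BJ)/def2-SVP in the gas phase for the 4-cyanophenyl member, -53.2 kcal/mol, is lower than that for the 1,3-dioxolan-2-yl member, -51.3 kcal/mol.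

One more look at the two barriers. The barrier in electronic energy above the reactant at its lowest located minimum at B3LYP-D3(BJ)/def2-SVP in the gas phase for the 4-cyanophenyl member, 11.6 kcal/mol, is lower than that for the 1,3-dioxolan-2-yl member, 13.4 kcal/mol.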